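What could the forecaster see? The structures, the bonds that change, the level, the medium and what was asked. What could it not see? Any number of the calculation. I begin with the same drawing.

`c1(-n2nc[c:6]([CH:2]=[CH2:5])c(c2=O)Oc2ccc(OC)cc2)ccc(C(C)C)cc1.C[CH:9]C>>O(C)c1ccc(cc1)Oc1[c:6]([CH:2][CH2:5][CH:9](C)C)cnn(-c2ccc(cc2)C(C)C)c1=O`

What happens here is an attack of a carbon radical at the unsubstituted end of a vinyl arene.

I read the labels one at a time. C5 is the methylene end of the vinyl group on the substrate. C2 is the inner carbon of that group, and C2 is bonded to the ring carbon C6. The ring carbon next to C6 carries the aryloxy group. C9 is the radical carbon of the isopropyl radical, and it bears two methyl groups. C5-C9 forms. C5-C2 drops to a single bond. In the product, C2 carries the unpaired electron.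

Now I follow the forecaster's reasoning. The forecaster reasoned that the new radical at C2 would spread into the ring through C6. It argued that this gain, with a sigma bond exchanged for a weak pi bond, should make the step clearly exothermic. The transition state should then be early, with the forming bond long. The forecaster judged the isopropyl radical to be fairly nucleophilic. The electron-poor ring should lower the acceptor orbital of the alkene. A polar match should then stabilise the transition state through partial charge transfer, and that should bring the barrier below that of plain styrene. The aryloxy group might twist the vinyl group and offset some of that benefit. The forecaster expected the two partners to add a little to the barrier as they loosen. It guessed one figure for the barrier and one for C5-C9 at the saddle.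

I turn to the calculation. The measure is gas-phase electronic energy, from the two partners' complex. Energies and structures come from a neural network potential, OrbMol v2.

I take the energy question next. The computation finds a barrier of 5.4 kcal/mol. The blind guess of 6.0 kcal/mol for the barrier was 0.6 kcal/mol too high. A single conformer and arrangement of the partners was followed, and a lower one is not ruled out.

Next comes a reaction energy of -31.2 kcal/mol between the path's two minima.

Then I go to the geometry and set the pictures side by side. The old double bond of the vinyl group shows a C5-C2 separation of 1.33 Å at the reactant end, a C5-C2 distance of 1.35 Å in the transition structure and a C5-C2 distance of 1.49 Å at the path's end. The bond from the vinyl group to the ring shows C2-C6 at 1.47 Å at the reactant end, a C2-C6 distance of 1.45 Å in the transition state and a C2-C6 distance of 1.39 Å at the product end.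

One bond remains, the new one. The optimised product has C5-C9 of length 1.55 Å at the path's end. The saddle point has C5-C9 at 2.38 Å in the transition state. The forecast of 2.33 Å for C5-C9 came out 0.05 Å too short. The potential was built to copy ωB97M-V with def2-TZVPD.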